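`C[CH:8]=[C:1]=O.COC(OC)[CH:6]=[O:4]>>COC(OC)[C@H:6]1[C@H:8](C)[C:1](=O)[O:4]1`

`O=[C:1]=[CH:8]F.COC(OC)[CH:6]=[O:4]>>COC(OC)[C@@H:6]1[C@@H:8](F)[C:1](=O)[O:4]1`

As drawn, from left to right, either reaction is a [2+2] cycloaddition of a ketene with a carbonyl compound to a beta-lactone.

The methyl member and the fluoro member share one partner, dimethoxyacetaldehyde: its carbonyl carbon C6 carries a hydrogen and a carbon bearing two methoxy groups, and its carbonyl oxygen is O4. They also share the ketene skeleton, in which the central carbon C1 is doubly bonded to its own oxygen and to the terminal carbon C8, and C8 carries one hydrogen. In both reactions two bonds form: C8-C6 forms between the terminal ketene carbon and the aldehyde carbon, and C1-O4 forms between the central ketene carbon and the aldehyde oxygen. No bond breaks in the drawing. C8-C1 drops to a single bond, and C6-O4 drops to a single bond. The one group that is changed stands on C8: a methyl group in the methyl member, a fluorine atom in the fluoro member. It sits directly on an atom that gains a bond, and that atom is bonded to C1. Each product is a ring of four atoms, O4, C1, C8 and C6. C1 keeps its carbonyl oxygen outside the ring, C6 keeps the carbon bearing the two methoxy groups, and C8 holds its hydrogen beside the methyl group or the fluorine atom.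

At 1.0 kcal/mol or less a gap counts as too close to call; all barriers here are electronic energies in the gas phase; one set of geometries, from B3LYP-D3(BJ)/def2-SVP, serves both levels; for either member a barrier is the height above the separated molecules.

The methyl member's barrier stands at 23.2 kcal/mol and the fluoro member's at 11.8 kcal/mol at B3LYP/def2-SVP: the two lie 11.4 kcal/mol apart, and the fluoro member has the lower barrier.

At B3LYP-D3(BJ)/def2-SVP one finds a barrier of 16.7 kcal/mol for the methyl member and of 7.2 kcal/mol for the fluoro member; the fluoro member's is the lower by 9.5 kcal/mol.

The methyl member's barrier moves by -6.5 kcal/mol from B3LYP/def2-SVP to B3LYP-D3(BJ)/def2-SVP, the fluoro member's by -4.6 kcal/mol; with its sign, as the fluoro member's barrier less the methyl member's, the gap reads -11.4 kcal/mol and then -9.5 kcal/mol: a move of 1.9 kcal/mol.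

Across 461 counted pairs of 357 reactions in this class, barriers move by 5.6 kcal/mol in the median, gaps by 0.7 kcal/mol, each taken without its sign; in eight of ten pairs the gap moves by 1.4 kcal/mol at most; of the 356 pairs whose gap is called at B3LYP/def2-SVP, the order is kept at B3LYP-D3(BJ)/def2-SVP by 318, turned round by 1 and too close to call for 37; this pair is one of those counted.

For a further pair of this class, the gap at B3LYP/def2-SVP stands for the gap at B3LYP-D3(BJ)/def2-SVP, give or take 1.4 kcal/mol in eight cases of ten; a barrier by itself moves by 5.6 kcal/mol in the median, at least twice as far as a gap (0.7 kcal/mol); these numbers leave aside how near either level comes to the truth.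

The gap of this pair moves by 1.9 kcal/mol, which lies beyond the 1.4 kcal/mol of eight in ten; and the order stands: the lower barrier is the fluoro member's at B3LYP/def2-SVP and at B3LYP-D3(BJ)/def2-SVP.

How often such an estimate holds was counted on some computed cases of the class; for further cases it may hold less often.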